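`COC(=O)[N-:6]/[N+:8](C)=[N:3]/C.N#CC[CH:9]=[CH2:2]`

Two bonds have to be made here, N3-C9 and N6-C2, in this reaction: `COC(=O)[N-:6]/[N+:8](C)=[N:3]/C.N#CC[CH:9]=[CH2:2]>>COC(=O)[N:6]1[N:8](C)[N:3](C)[C@@H:9](CC#N)[CH2:2]1`. Alongside them, N3-N8 and C9-C2 each drop to a single bond, and both stay in the ring that results. The step drawn here, read from left to right, is a 1,3-dipolar cycloaddition of an azimine to an alkene.

Read the left partner along its chain of three nitrogens. N6 carries the negative charge and the ester group, N8 in the middle carries the positive charge and a methyl group, and N3 at the other end carries a methyl group of its own. In the alkene, C9 bears one hydrogen and the cyanomethyl group, while C2 is the methylene end. The new bonds tie N3 to C9 and N6 to C2. The product as drawn holds a five-membered ring of three nitrogens and two carbons. Around that ring, N8 stands between N6 and N3, and C9 stands between N3 and C2. The ester group stays on N6, the methyl groups stay on N8 and N3, and the cyanomethyl group stays on C9. The drawing of the product carries no formal charges and fixes one configuration at C9. The cyano group and the ester carbonyl appear unchanged on both sides of the arrow.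

The path followed here runs through the endo transition state. In the calculation, the path runs in one stage. The bond orders are of Wiberg's kind, in the IAO basis. What follows is electronic energy at B3LYP-D3(BJ)/def2-SVP in the gas phase wherever nothing else is named, with each barrier counted from the complex of the two partners.

The gaps to watch are N3-C9 and N6-C2: at 1% of the stretch of the path in which the bonds change the electronic energy at B3LYP-D3(BJ)/def2-SVP in the gas phase is 7.6 kcal/mol above the complex of the two partners, with N3-C9 at 2.84 Å (bond order 0.04), N6-C2 at 2.61 Å (0.06).

Where does the transition state lie? The transition state lies at 56% of the stretch of the path in which the bonds change. Judged by how far the bond changes have come, the transition state is central. What do N3-C9 and N6-C2 look like there? At 56% of the stretch of the path in which the bonds change the electronic energy at B3LYP-D3(BJ)/def2-SVP in the gas phase is 18.1 kcal/mol above the complex of the two partners, with N3-C9 at 2.20 Å (bond order 0.38), N6-C2 at 2.00 Å (0.44).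

How high is the barrier? In the calculation the climb comes out as a barrier of 18.1 kcal/mol in electronic energy above the complex of the two partners at B3LYP-D3(BJ)/def2-SVP in the gas phase. Right beside it stands a barrier of 23.4 kcal/mol in electronic energy above the complex of the two partners at ωB97M-V/def2-TZVP//B3LYP-D3(BJ)/def2-SVP in the gas phase.

Turning back to N3-C9 and N6-C2, at 100% of the stretch of the path in which the bonds change the electronic energy at B3LYP-D3(BJ)/def2-SVP in the gas phase is 15.4 kcal/mol below the complex of the two partners, with N3-C9 at 1.59 Å (bond order 0.93), N6-C2 at 1.51 Å (0.94). The point at 100% of that stretch is not the path's end: its energy stands 9.2 kcal/mol above the minimum at the product end of the path. For the whole step the calculation finds a reaction energy of -24.6 kcal/mol in electronic energy between the minima at the two ends of the path at B3LYP-D3(BJ)/def2-SVP in the gas phase.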